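Let us put the two molecules on the board, the azide `FC(F)(F)c1ccc([N:4]=[N+:9]=[N-:3])cc1` and the acrylamide `NC(=O)[CH:6]=[CH2:5]`, and ask in how many ways they can join. The azide gives us a chain of three nitrogens: N4 carries the aryl ring with its trifluoromethyl group, N9 stands in the middle, and N3 is the terminal atom. In the other molecule, C6 carries the amide group and C5 is the methylene end, and a double bond joins the two. Each end of the nitrogen chain has to find a carbon, and there are two ways to pair them.

One path, substituted carbon at terminal nitrogen, pairs C6 with N3 and C5 with N4, and the new bonds are N3-C6 and N4-C5: `FC(F)(F)c1ccc([N:4]=[N+:9]=[N-:3])cc1.NC(=O)[CH:6]=[CH2:5]>>NC(=O)[C@H:6]1[N:3]=[N:9][N:4](c2ccc(C(F)(F)F)cc2)[CH2:5]1`. The other path, substituted carbon at substituted nitrogen, swaps the partners, and the new bonds are N4-C6 and N3-C5: `FC(F)(F)c1ccc([N:4]=[N+:9]=[N-:3])cc1.NC(=O)[CH:6]=[CH2:5]>>NC(=O)[C@H:6]1[N:4](c2ccc(C(F)(F)F)cc2)[N:9]=[N:3][CH2:5]1`. Each product holds a ring of five atoms, `NC(=O)[C@@H:6]1[CH2:5][N:4](c2ccc(C(F)(F)F)cc2)[N:9]=[N:3]1` on one side and `NC(=O)[C@@H:6]1[CH2:5][N:3]=[N:9][N:4]1c1ccc(C(F)(F)F)cc1` on the other, and on each path C5-C6 and N4-N9 drop to single bonds. The two rings carry the same atoms, with the amide-bearing carbon C6 bonded to N3 in one and to N4 in the other. Every atom of the two molecules stays in the product.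

What is open? How far has each new bond come at each transition state? How high does each path stand above the two molecules we started from? And what sets the two transition states apart?

We take distance and bond order as our two rulers at each saddle point, and by bond order is meant the Wiberg bond order in the IAO basis, at B3LYP-D3(BJ)/def2-SVP.

We begin where C6 meets N3. The optimised structure has 2.10 Å for N4-C5 and 2.21 Å for N3-C6 at the transition state of the substituted carbon at terminal nitrogen path. How far have these two bonds come? N4-C5 has made 36% of its change in bond order, and N3-C6 has made 33% of its change in bond order.

Now we swap the partners and draw C6 against N4. The computed saddle point shows 2.21 Å for N4-C6 and 1.99 Å for N3-C5 at the transition state of the substituted carbon at substituted nitrogen path. We ask the same of this pair. N4-C6 has made 31% of its change in bond order, and N3-C5 has made 45% of its change in bond order.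

Both structures are up on the board, and we want their heights. The level is ωB97M-V/def2-TZVP//B3LYP-D3(BJ)/def2-SVP in the gas phase and the energies are given in electronic energy, unless something else is named; a barrier is counted from the separated molecules. What does each path come to? In the calculation, the barrier in electronic energy above the separated molecules at ωB97M-V/def2-TZVP//B3LYP-D3(BJ)/def2-SVP in the gas phase on the substituted carbon at terminal nitrogen path, 16.0 kcal/mol, and that on the substituted carbon at substituted nitrogen path, 16.7 kcal/mol, are about the same. We write the gap beside the two barriers: the barrier in electronic energy above the separated molecules at ωB97M-V/def2-TZVP//B3LYP-D3(BJ)/def2-SVP in the gas phase of the substituted carbon at substituted nitrogen path and that of the substituted carbon at terminal nitrogen path lie 0.7 kcal/mol apart, which counts as about the same. Can we name one path from these barriers? The substituted carbon at terminal nitrogen path and the substituted carbon at substituted nitrogen path lie too close to name a winner.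

We turn to the structures again. Is one of N4-C5 and N3-C6 in front of the other? N4-C5 and N3-C6 are about equally far along at the transition state of the substituted carbon at terminal nitrogen path. And where do the saddle points stand along their paths, toward the starting molecules or toward the rings? The transition state is early in both paths.

What about the two rings themselves, once they have closed? The reaction energy in electronic energy between the separate, relaxed molecules of the two sides at ωB97M-V/def2-TZVP//B3LYP-D3(BJ)/def2-SVP in the gas phase on the substituted carbon at terminal nitrogen path, -33.4 kcal/mol, is lower than that on the substituted carbon at substituted nitrogen path, -31.7 kcal/mol. We finish with the same pair of barriers from the geometry calculations: the barrier in electronic energy above the separated molecules at B3LYP-D3(BJ)/def2-SVP in the gas phase on the substituted carbon at terminal nitrogen path, 10.0 kcal/mol, and that on the substituted carbon at substituted nitrogen path, 10.3 kcal/mol, are about the same.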